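Two reactants are drawn side by side, `[CH2:7]=[CH:8][C-:1](C)[N+:6](=[CH2:2])C[Si](C)(C)C` and `[CH2:7]=[CH:8][C-:1](C)[N+:6](=[CH2:2])c1ccncc1`. In both, N6 carries a formal positive charge, a double bond to the methylene carbon C2 and a single bond to C1. C1 carries a formal negative charge, a methyl group and a vinyl group, whose carbons are C8 and the terminal C7. The one difference is the remaining group on N6: a (trimethylsilyl)methyl group in one member, a 4-pyridyl group in the other.

The reaction of the (trimethylsilyl)methyl member is drawn as `C[Si](C)(C)C[N+:6]([C-:1](C)[CH:8]=[CH2:7])=[CH2:2]>>C[Si](C)(C)C[N:6]1[C:1](C)=[CH:8][CH2:7][CH2:2]1`. The new bond is C2-C7. C1-C8 rises to a double bond, while C8-C7 and N6-C2 each drop to a single bond. The product of the 4-pyridyl member is `CC1=CCCN1c1ccncc1`. Each product has a five-membered ring.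

The changed group therefore stands on N6, an atom that keeps its three neighbours and sits directly beside C2, one end of the new bond. The group takes no part in the bond change as drawn. Three questions are open. Does the exchange of this group move the barrier? Does the new bond stand differently at the transition state? Where does each step end?

The barrier comes first. Energies are given in electronic energy at ωB97M-V/def2-TZVP//B3LYP-D3(BJ)/def2-SVP in the gas phase and a barrier is counted from the reactant at its lowest located minimum, unless something else is named. From the (trimethylsilyl)methyl member to the 4-pyridyl member the barrier in electronic energy above the reactant at its lowest located minimum at ωB97M-V/def2-TZVP//B3LYP-D3(BJ)/def2-SVP in the gas phase goes down by 2.0 kcal/mol, from 11.3 kcal/mol to 9.3 kcal/mol.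

Now the transition states. Bond orders are Wiberg bond orders in the IAO basis and charges are IAO charges, at B3LYP-D3(BJ)/def2-SVP. In the calculation, the transition state is early in both members.

The group is attached next to C2, and C2 is one end of C2-C7. The bond to ask about is therefore the new one, together with the charge at that end. How far has C2-C7 come in each member, and what does C2 carry? The two members are about the same in the share of its change in bond order that C2-C7 has made and the charge on C2, all at the transition state.

The opposite end of the new bond is C7, the terminal carbon of the vinyl group. What charge does it hold at the saddle point? The (trimethylsilyl)methyl member shows a charge of -0.36 e on C7 at the transition state of the (trimethylsilyl)methyl member, and the 4-pyridyl member shows a charge of -0.34 e on C7 at the transition state of the 4-pyridyl member.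

That leaves the end of the path, with the ring closed in both members. Where does each step finish relative to its reactant? The reaction energy in electronic energy between the reactant and the product, each at its lowest located minimum at ωB97M-V/def2-TZVP//B3LYP-D3(BJ)/def2-SVP in the gas phase for the (trimethylsilyl)methyl member, -43.5 kcal/mol, is higher than that for the 4-pyridyl member, -50.8 kcal/mol.

One reading remains: how do the two barriers stand with the energies of the method that supplied the geometries? The barrier in electronic energy above the reactant at its lowest located minimum at B3LYP-D3(BJ)/def2-SVP in the gas phase for the 4-pyridyl member, 10.5 kcal/mol, is lower than that for the (trimethylsilyl)methyl member, 12.9 kcal/mol.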